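`COC(=O)C[N+:9](=[CH2:1])[O-:4].COC[C:3]#[N:5]`

Take C1-N5 and O4-C3, the two bonds that have to be made in `COC(=O)C[N+:9](=[CH2:1])[O-:4].COC[C:3]#[N:5]>>COC[C:3]1=[N:5][CH2:1][N:9](CC(=O)OC)[O:4]1`, and ask what has to give way for them. As drawn, from left to right, this step is a 1,3-dipolar cycloaddition of a nitrone to a nitrile.

What does each molecule bring? The nitrone `[CH2:1]=[N+:9]([O-:4])CC(=O)OC` brings a chain of three atoms: C1, N9 and O4. C1 is a methylene end, joined by a double bond to N9. N9 carries the formal positive charge, and O4, on its single bond to N9, carries the formal negative charge. The third substituent on N9 is a methylene group that leads to a methyl ester, and that ester takes no part in the bond changes. The nitrile `COC[C:3]#[N:5]` brings two atoms, C3 and N5, joined by a triple bond. N5 is terminal, with nothing else attached, and C3 bears a methoxymethyl group.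

Which end meets which? As drawn, the methylene end C1 goes to the nitrile nitrogen N5, and the oxygen O4 goes to the nitrile carbon C3. Nothing in the drawing breaks outright. C1-N9 drops to a single bond, and N5-C3 drops to a double bond. N9 stays bonded to O4.

And what is new in the product `COC[C:3]1=[N:5][CH2:1][N:9](CC(=O)OC)[O:4]1`? It holds a five-membered ring, closed by the two new bonds and made up of C3, N5, C1, N9 and O4. C3 now bears O4 beside the methoxymethyl group, N5 bears C1, and N9 and O4 are neutral.

Counted from the separated molecules: electronic energies, gas phase, geometries from B3LYP-D3(BJ)/def2-SVP throughout. This step's barrier is 3.3 kcal/mol at B3LYP-D3(BJ)/def2-SVP and 7.8 kcal/mol at ωB97M-V/def2-TZVP: it moves by +4.5 kcal/mol. In its class, 36 steps computed alike, the same change comes to +3.2 kcal/mol in the median and to between +1.3 kcal/mol and +4.0 kcal/mol in eight of ten: this step lies over the upper end of that span. The barrier at B3LYP-D3(BJ)/def2-SVP with the class's median added came within 1.9 kcal/mol of the barrier at ωB97M-V/def2-TZVP in eight of ten or more of these steps: allow for as much on a next step of the class. For this step the sum is 6.5 kcal/mol and the barrier at ωB97M-V/def2-TZVP 7.8 kcal/mol: 1.3 kcal/mol apart, within the allowance; the allowance is the longer of the span's two sides, so a step beyond the span's nearer end can still lie within the allowance; without the median added the miss is 4.5 kcal/mol; this step is itself among the 36 steps counted.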